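Let us start with a pencil and one pair of molecules. The azide `C=CC[N:9]=[N+:1]=[N-:4]` meets the alkyne `Fc1cccc([C:2]#[CH:5])c1`, and these same two structures can close a ring in two ways. What does the azide bring? A chain of three nitrogens: N9 carries the allyl group, N1 stands in the middle, and N4 is the terminal atom. What does the alkyne bring? Two carbons joined by a triple bond: C2 carries the fluorinated phenyl ring, and C5 carries a hydrogen. The carbon-carbon double bond of the allyl group is drawn unchanged on both sides, and you can leave it alone.

Now join the ends of the nitrogen chain to the two alkyne carbons. One way of doing this is `C=CC[N:9]=[N+:1]=[N-:4].Fc1cccc([C:2]#[CH:5])c1>>C=CC[n:9]1[n:1][n:4][c:2](-c2cccc(F)c2)[cH:5]1`. Here N9-C5 forms and N4-C2 forms, and the product is `C=CCn1cc(-c2cccc(F)c2)nn1`. The other way is `C=CC[N:9]=[N+:1]=[N-:4].Fc1cccc([C:2]#[CH:5])c1>>C=CC[n:9]1[n:1][n:4][cH:5][c:2]1-c1cccc(F)c1`. Here N9-C2 forms and N4-C5 forms, and the product is `C=CC[n:9]1[n:1][n:4][cH:5][c:2]1-c1cccc(F)c1`. Count the ring atoms in either product: three nitrogens and two carbons make a ring of five. Nothing breaks as drawn, and the two paths differ only in which carbon goes to which nitrogen. Look at the rings you have drawn. In `C=CC[n:9]1[cH:5][c:2](-c2cccc(F)c2)[n:4][n:1]1`, C5 stands between N9 and C2. In `C=CC[n:9]1[n:1][n:4][cH:5][c:2]1-c1cccc(F)c1`, N9 and C2 are neighbours.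

That leaves you with three open questions. How far have the new bonds come at each transition state? How high is each barrier? And in what do the two transition states differ?

Take the substituted carbon at terminal nitrogen path. At its transition state the reacting atoms form a ring of five atoms. You need a measure for a bond on its way, and here charges are IAO charges and bond orders are Wiberg bond orders in the IAO basis, at B3LYP-D3(BJ)/def2-SVP. With that measure, N9-C5 stands at 23% of its change in bond order at the transition state of the substituted carbon at terminal nitrogen path, and N4-C2 stands at 20% of its change in bond order. Has one of the two come further? N9-C5 and N4-C2 are about equally far along at the transition state of the substituted carbon at terminal nitrogen path.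

Now turn to the substituted carbon at substituted nitrogen path, where the reacting atoms again form a ring of five atoms. In the calculation, N9-C2 stands at 20% of its change in bond order at the transition state of the substituted carbon at substituted nitrogen path, and N4-C5 stands at 24% of its change in bond order. And how do this pair compare? At the transition state of the substituted carbon at substituted nitrogen path, N4-C5 and N9-C2 are about equally far along. Where do these saddle points stand on the way from reactants to products? The transition state is early in both paths.

How high are the two barriers, then? Before you read them, note the convention: the level here is ωB97M-V/def2-TZVP//B3LYP-D3(BJ)/def2-SVP in the gas phase and the kind of energy electronic energy, save where another is named; a barrier is measured from the separated molecules. Set side by side, from the substituted carbon at terminal nitrogen path to the substituted carbon at substituted nitrogen path the barrier in electronic energy above the separated molecules at ωB97M-V/def2-TZVP//B3LYP-D3(BJ)/def2-SVP in the gas phase goes down by 1.9 kcal/mol, from 20.0 kcal/mol to 18.1 kcal/mol. On these barriers, the substituted carbon at substituted nitrogen path is favoured over the substituted carbon at terminal nitrogen path, of the paths computed.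

What differs between the two transition states? Look at the nitrogen ends of the azide. The two paths are about the same in the charge on N9 and the charge on N4, all at the transition state. Now look at the alkyne carbons, where the two paths part. C5 bonds to N9 on one path and to N4 on the other. The calculation places -0.19 e on C5 at the transition state of the substituted carbon at terminal nitrogen path and -0.06 e on C2. The rival saddle point carries -0.21 e on C5 at the transition state of the substituted carbon at substituted nitrogen path and -0.01 e on C2.

And the finished rings? The step to `C=CCn1cc(-c2cccc(F)c2)nn1` comes with a reaction energy on the substituted carbon at terminal nitrogen path of -76.1 kcal/mol in electronic energy between the separate, relaxed molecules of the two sides at ωB97M-V/def2-TZVP//B3LYP-D3(BJ)/def2-SVP in the gas phase. The step to `C=CCn1nncc1-c1cccc(F)c1` comes with a reaction energy on the substituted carbon at substituted nitrogen path of -75.1 kcal/mol in electronic energy between the separate, relaxed molecules of the two sides at ωB97M-V/def2-TZVP//B3LYP-D3(BJ)/def2-SVP in the gas phase.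

Finally, how do the same two barriers compare at the level of the optimised structures? The barrier in electronic energy above the separated molecules at B3LYP-D3(BJ)/def2-SVP in the gas phase on the substituted carbon at substituted nitrogen path, 12.1 kcal/mol, is lower than that on the substituted carbon at terminal nitrogen path, 14.1 kcal/mol.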